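The bonds to make and break can be read straight from the drawing: `CC[C:5]#[N+:3][CH-:10]/[CH:8]=[CH:1]\[CH3:2]>>CC/[CH:5]=[N:3]/[CH:10]=[CH:8]\[CH:1]=[CH2:2]`. H2-C5 forms and H2-C2 breaks. On the left, C5 carries an ethyl group and is triply bonded to N3, which has the formal plus charge. The formal minus charge stands on C10, and the chain runs on through C8 and C1 to the methyl carbon C2. On the right the charges are gone. C5 now carries the former H2, and C2 has become a methylene end. C2-C1 rises to a double bond, C8-C10 rises to a double bond, N3-C5 drops to a double bond, and C1-C8 drops to a single bond. The step drawn here, read from left to right, is a [1,6] shift of hydrogen from a methyl group, cis to the dipole on the far carbon of the vinyl group, to the nitrile carbon of a C-vinyl nitrile ylide, giving a 2-azatriene.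

As a synthetic chemist, I want to know how high the climb is for this transfer, and how much that number differs from level to level. On which side of the geometry's own value does each single point lie? The saddle point and the minima on both sides were optimised at B3LYP-D3(BJ)/def2-SVP, and every other level is a single point on those geometries. The level is B3LYP-D3(BJ)/def2-SVP in the gas phase, the energies are given in electronic energy and a barrier is counted from the reactant at its lowest located minimum, unless something else is named.

The climb from the reactant to the saddle point comes to a 12.6 kcal/mol barrier above the reactant at its lowest located minimum, in electronic energy at B3LYP-D3(BJ)/def2-SVP in the gas phase. The single points start with a 15.3 kcal/mol barrier above the reactant at its lowest located minimum, in electronic energy at B3LYP/6-31G(d)//B3LYP-D3(BJ)/def2-SVP in the gas phase. Next in line stands an 11.1 kcal/mol barrier above the reactant at its lowest located minimum, in electronic energy at PBE0-D3(BJ)/def2-SVP//B3LYP-D3(BJ)/def2-SVP in the gas phase. The calculation then returns a 15.8 kcal/mol barrier above the reactant at its lowest located minimum, in electronic energy at M06-2X/def2-TZVP//B3LYP-D3(BJ)/def2-SVP in the gas phase. The last entry for the climb is a 13.8 kcal/mol barrier above the reactant at its lowest located minimum, in electronic energy at ωB97X-D/6-311+G(d,p)//B3LYP-D3(BJ)/def2-SVP in the gas phase.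

What about the two ends of the path, the reactant and the product? The optimised structures give a reaction energy of -25.0 kcal/mol between the reactant and the product, each at its lowest located minimum, in electronic energy at B3LYP-D3(BJ)/def2-SVP in the gas phase. Taking the single points in the same order, the list opens with a reaction energy of -25.5 kcal/mol between the reactant and the product, each at its lowest located minimum, in electronic energy at B3LYP/6-31G(d)//B3LYP-D3(BJ)/def2-SVP in the gas phase. Beside it stands a reaction energy of -24.8 kcal/mol between the reactant and the product, each at its lowest located minimum, in electronic energy at PBE0-D3(BJ)/def2-SVP//B3LYP-D3(BJ)/def2-SVP in the gas phase. The third single point brings a reaction energy of -27.7 kcal/mol between the reactant and the product, each at its lowest located minimum, in electronic energy at M06-2X/def2-TZVP//B3LYP-D3(BJ)/def2-SVP in the gas phase. The list closes with a reaction energy of -27.8 kcal/mol between the reactant and the product, each at its lowest located minimum, in electronic energy at ωB97X-D/6-311+G(d,p)//B3LYP-D3(BJ)/def2-SVP in the gas phase.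

Now back to the barrier, to set each single point against the geometry's own level, in the order used so far. To begin with, from B3LYP-D3(BJ)/def2-SVP to B3LYP/6-31G(d)//B3LYP-D3(BJ)/def2-SVP the barrier, counted from the reactant at its lowest located minimum, rises by 2.7 kcal/mol; both barriers are in electronic energy in the gas phase. Second in the order, from B3LYP-D3(BJ)/def2-SVP to PBE0-D3(BJ)/def2-SVP//B3LYP-D3(BJ)/def2-SVP the barrier, counted from the reactant at its lowest located minimum, falls by 1.5 kcal/mol; both barriers are in electronic energy in the gas phase. Third in the order, from B3LYP-D3(BJ)/def2-SVP to M06-2X/def2-TZVP//B3LYP-D3(BJ)/def2-SVP the barrier, counted from the reactant at its lowest located minimum, rises by 3.2 kcal/mol; both barriers are in electronic energy in the gas phase. And for the remaining single point, from B3LYP-D3(BJ)/def2-SVP to ωB97X-D/6-311+G(d,p)//B3LYP-D3(BJ)/def2-SVP the barrier, counted from the reactant at its lowest located minimum, rises by 1.2 kcal/mol; both barriers are in electronic energy in the gas phase.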